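Begin with the ring of atoms in which the bonds change: at the saddle point the reacting atoms form a ring of five atoms, and you can pick them out of the step as drawn, `[CH2:5]=[NH+:8][CH2-:1].Cc1ccc([C:9]#[C:7]C)cc1>>Cc1ccc([C:9]2=[C:7](C)[CH2:5][NH:8][CH2:1]2)cc1`. Which atoms are they? C5, N8 and C1 come from `[CH2:5]=[NH+:8][CH2-:1]`, and C7 and C9 come from `C[C:7]#[C:9]c1ccc(C)cc1`. C9 carries the benzene ring with its methyl group, and C7 carries a methyl group of its own. The step drawn here, read from left to right, is a 1,3-dipolar cycloaddition of an azomethine ylide to an alkyne. What must change? Two bonds form, C5-C7 and C1-C9. C5-N8 drops to a single bond. C7-C9 is drawn as a triple bond on the left and as a double bond on the right.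

Where do the structures come from? The saddle point and the minima on both sides were optimised at B3LYP-D3(BJ)/def2-SVP, in the gas phase. Every other level you meet here is a single point on those structures. Two questions are open now. How high is the barrier at each level? And how far does that number differ from one level to another?

Before you look at any energy, note the convention: the level is B3LYP-D3(BJ)/def2-SVP in the gas phase, the energies are given in electronic energy and a barrier is counted from the complex of the two partners, unless something else is named.

What is the starting value? The calculation finds a barrier that comes to 8.8 kcal/mol above the complex of the two partners, in electronic energy at B3LYP-D3(BJ)/def2-SVP in the gas phase. The first single point yields a barrier that comes to 8.2 kcal/mol above the complex of the two partners, in electronic energy at B3LYP-D3(BJ)/6-31G(d)//B3LYP-D3(BJ)/def2-SVP in the gas phase. Three further single points remain. The opening one of these brings a barrier that comes to 7.6 kcal/mol above the complex of the two partners, in electronic energy at M06-2X/6-31G(d)//B3LYP-D3(BJ)/def2-SVP in the gas phase. The second comes out as a barrier that comes to 8.4 kcal/mol above the complex of the two partners, in electronic energy at M06-2X/6-311+G(d,p)//B3LYP-D3(BJ)/def2-SVP in the gas phase. The third delivers a barrier that comes to 9.0 kcal/mol above the complex of the two partners, in electronic energy at M06-2X/def2-TZVP//B3LYP-D3(BJ)/def2-SVP in the gas phase.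

Now the reaction energies, level by level in the same order. You begin with a reaction energy of -71.8 kcal/mol between the minima at the two ends of the path, in electronic energy at B3LYP-D3(BJ)/def2-SVP in the gas phase. Next stands a reaction energy of -76.4 kcal/mol between the minima at the two ends of the path, in electronic energy at B3LYP-D3(BJ)/6-31G(d)//B3LYP-D3(BJ)/def2-SVP in the gas phase. The calculation then offers a reaction energy of -82.5 kcal/mol between the minima at the two ends of the path, in electronic energy at M06-2X/6-31G(d)//B3LYP-D3(BJ)/def2-SVP in the gas phase. After that you have a reaction energy of -76.4 kcal/mol between the minima at the two ends of the path, in electronic energy at M06-2X/6-311+G(d,p)//B3LYP-D3(BJ)/def2-SVP in the gas phase. The list closes with a reaction energy of -74.9 kcal/mol between the minima at the two ends of the path, in electronic energy at M06-2X/def2-TZVP//B3LYP-D3(BJ)/def2-SVP in the gas phase.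

How large is each shift of the barrier, then, against the level of the optimisation? Keep the same order of levels. For the first single point, going from B3LYP-D3(BJ)/def2-SVP to B3LYP-D3(BJ)/6-31G(d)//B3LYP-D3(BJ)/def2-SVP, in electronic energy in the gas phase, moves the barrier, counted from the complex of the two partners, by 0.6 kcal/mol: the two values count as about the same. For the next one, going from B3LYP-D3(BJ)/def2-SVP to M06-2X/6-31G(d)//B3LYP-D3(BJ)/def2-SVP, in electronic energy in the gas phase, lowers the barrier, counted from the complex of the two partners, by 1.2 kcal/mol. Take the one after it, and going from B3LYP-D3(BJ)/def2-SVP to M06-2X/6-311+G(d,p)//B3LYP-D3(BJ)/def2-SVP, in electronic energy in the gas phase, moves the barrier, counted from the complex of the two partners, by 0.4 kcal/mol: the two values count as about the same. Finally, going from B3LYP-D3(BJ)/def2-SVP to M06-2X/def2-TZVP//B3LYP-D3(BJ)/def2-SVP, in electronic energy in the gas phase, moves the barrier, counted from the complex of the two partners, by 0.2 kcal/mol: the two values count as about the same.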